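How far along its path does the saddle point of this step lie, and does that place go with the class of the step? At the reactant end of the path, before any bond has started to change, there is one open-chain molecule. The step as drawn is `CS[C:9](=[S:1])[O:6][CH2:4][CH2:2]C(=O)N(C)C>>CS[C:9]([SH:1])=[O:6].CN(C)C(=O)[CH:2]=[CH2:4]`. As drawn, from left to right, this step is a Chugaev elimination.

In the reactant, a methyl group sits on a sulfur atom, and that sulfur sits on C9. C9 is a thiocarbonyl carbon: it holds S1 by a double bond and O6 by a single bond. O6 links C9 to the methylene carbon C4, and C4 is joined to C2. C2 is another methylene carbon. One of its two hydrogens is named H2, and it also carries the carbonyl carbon of a dimethylamide group. The reacting atoms therefore bear these groups: the methylsulfanyl group on C9, two hydrogens on C4, and the dimethylamide group on C2. The chain of atoms runs from S1 through C9, O6, C4 and C2 to H2.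

Three bonds form or break in this step. H2-S1 forms. H2-C2 breaks. C4-O6 breaks. Three further bonds change their order. C2-C4 rises to a double bond. O6-C9 rises to a double bond. C9-S1 drops to a single bond. The sulfur of the methylsulfanyl group stays on C9, and the dimethylamide group stays on C2, each with its bonds as drawn. At the saddle point the reacting atoms H2, S1, C9, O6, C4 and C2 form a ring of six atoms.

Two molecules stand at the product end. One is `CS[C:9](=[O:6])[SH:1]`: here C9 holds the methylsulfanyl group, O6 by a double bond and S1 by a single bond, and the former H2 sits on S1. The other is `[CH2:4]=[CH:2]C(=O)N(C)C`: here C2 and C4 are joined by a double bond, C4 is a methylene end, and C2 carries one hydrogen and the dimethylamide group.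

Counted from the minimum at the reactant end of the path, the energies are electronic, at B3LYP-D3(BJ)/def2-SVP in the gas phase; how far a bond has come is measured by the share made of its change in Wiberg bond order from end to end of the path. The barrier comes to 37.4 kcal/mol, the reaction energy to +5.1 kcal/mol. At the saddle point H2-S1 measures 1.79 Å (bond order 0.34), H2-C2 measures 1.25 Å (bond order 0.56) and C4-O6 measures 2.05 Å (bond order 0.32). The 61 steps of its class, computed alike, have a median of 45% for how far the three forming and breaking bonds have come at the saddle point, and eight of ten lie between 40% and 51%; here it is 47% on the mean: this step lies inside that span. These steps split at their median reaction energy, +3.3 kcal/mol: the half with the lower reaction energies has its saddle points at a median of 42%, the other half at 48%: in this class the bonds have come less far at the saddle points of the steps with the lower reaction energies; this step is of the half with the higher reaction energies. Three classes, computed alike and ordered by their median reaction energies, each with that median and, behind it, the median of how far the bonds have come at its saddle points: a 1,3-dipolar cycloaddition of an azide to an alkyne, 153 steps: -66.5 kcal/mol, 22%; an electrocyclic ring opening of a cyclobutene, 210 steps: -9.5 kcal/mol, 45%; this step's class, 61 steps: +3.3 kcal/mol, 45%. Eight of ten or more of the steps of this step's class keep within 6 points of its median; allow for as much on a next step of the class; less far the lower that next step's reaction energy.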